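Bonds to make and break in `CC(C)(C)c1cc[c:3]([N:4]=[N+:5]=[N-:2])[n:9]c1>>CC(C)(C)c1cc[c:3]2[n:4][n:5][n:2][n:9]2c1`: N9-N2 is the one to make, and the drawing breaks none. The step drawn here, read from left to right, is an azide-tetrazole ring closure. The reactant is a pyridine ring whose nitrogen is labelled N9. C3 is the ring carbon bonded to N9, and it carries the azide chain: N4 sits on C3, N5 is bonded to N4, and N2 is the chain end, bonded to N5 alone. N5 has a formal plus charge and N2 a formal minus charge. Across the ring from C3, para to it, a tert-butyl group sits on an unlabelled carbon. N9 has two ring neighbours and no substituent. In the product, the new N9-N2 bond closes a five-membered ring of C3, N4, N5, N2 and N9, which shares C3 and N9 with the six-membered ring. N9 now bears three ring bonds, and the drawing has no formal charges. C3-N4, single in the reactant, gains double-bond character. Both barriers are electronic energies in the gas phase, counted from the reactant at its lowest located minimum, on geometries from B3LYP-D3(BJ)/def2-SVP. At M06-2X/def2-TZVP this step's barrier is 23.1 kcal/mol, at ωB97M-V/def2-TZVP 19.6 kcal/mol: a move by -3.5 kcal/mol. In its class 430 steps are computed alike, median move -3.4 kcal/mol; eight of ten moves range from -3.6 kcal/mol to -2.9 kcal/mol: this step lies inside that span. For a next step of this class computed alike, add the class's median to its barrier at M06-2X/def2-TZVP and allow 0.5 kcal/mol either way for the barrier at ωB97M-V/def2-TZVP: eight of ten or more of the counted steps lay inside. For this step the sum of 23.1 kcal/mol and the median is 19.7 kcal/mol; the barrier at ωB97M-V/def2-TZVP is 19.6 kcal/mol, 0.1 kcal/mol away, within the allowance; without the median the distance is 3.5 kcal/mol. This step is one of the 430 steps counted.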